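At the sight of `CC(C)(C)C[NH2:4].C[CH2:6][CH:7]=O>>CC(C)(C)C[NH:4][CH:7]=O.C[CH3:6]` the forecaster thought of a four-center exchange. On the drawing, the N4-C7 and H4-C6 bonds form and the N4-H4 and C6-C7 bonds break. The products are `CC(C)(C)C[NH:4][CH:7]=O` and `C[CH3:6]`. For anyone tracking atoms, C7 keeps its oxygen and C6 keeps its methyl group, while N4 keeps its neopentyl chain.

The forecaster reasoned that with no charge, no radical and no catalyst the step would be a thermal swap through a ring of N4, H4, C6 and C7. It reasoned that such a ring would be badly arranged for orbital overlap. It thought that a hydrogen arriving at a carbon would gain little stabilization. The forecaster expected both points to push the barrier up, and it guessed a figure for that climb. For the saddle point it pictured a C6-C7 bond stretched but not gone. The N4-H4 bond should be elongated as well, and the forecaster guessed a length for each. The forecaster reasoned that the cost of the four-membered ring would balance the exothermicity of the reaction. It concluded that the transition state should sit near the middle of the path.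

Now to the calculation, beginning with who is who. Partner A is `CC(C)(C)C[NH2:4]`, which bears N4 and H4, and partner B is `C[CH2:6][CH:7]=O`, which bears C6 and C7. The path has a single stage, and its saddle point has a single imaginary frequency of 1550i cm-1.

Start with the bond that H4 leaves. The optimised structures have an N4-H4 distance of 1.02 Å at the reactant end of the path and an N4-H4 distance of 1.20 Å at the transition state. The forecast of 1.35 Å for N4-H4 was 0.15 Å too long.

Across the ring sits the carbon-carbon bond, with a C6-C7 distance of 1.51 Å at the reactant end of the path and a C6-C7 distance of 2.16 Å at the transition state. The forecast of 2.10 Å for C6-C7 was 0.06 Å too short, which counts as a hit.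

Two new bonds complete the ring. The nitrogen-carbon one shows an N4-C7 distance of 1.58 Å and an N4-C7 distance of 1.36 Å at the product end of the path. The carbon-hydrogen one shows an H4-C6 distance of 1.54 Å at the transition state and an H4-C6 distance of 1.10 Å at the product end of the path.

Distances are only part of what a chemist wants here. Next come the bond orders, and the charges are IAO charges and the bond orders are of Wiberg's kind, in the IAO basis, at B3LYP-D3(BJ)/def2-SVP. The bond order of N4-C7 at the transition state, 0.77, is larger than that of H4-C6, 0.26, and the bond order of N4-H4 at the transition state, 0.53, is larger than that of C6-C7, 0.38. N4-C7 has made 62% of its change in bond order at the transition state, and C6-C7 has made 63% of its change in bond order. N4-H4 has made 43% of its change in bond order, and H4-C6 has made 27% of its change in bond order. The four forming and breaking bonds have made 49% of their change in bond order on average. The blind forecast that the transition state would be central holds: this is a central transition state.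

As for the sequence, along the path N4-C7 changes before H4-C6, and along the path N4-H4 and H4-C6 change together. Now the motion at the saddle point. Of the stretching of the four forming and breaking bonds in the imaginary mode, H4-C6 makes up 62%, and of the stretching of the four forming and breaking bonds in the imaginary mode, N4-H4 makes up 37%.

Electrons move during the exchange as well, and two atoms of the ring are worth a look. The nitrogen shows a charge of -0.56 e on N4 at the reactant end of the path and a charge of -0.33 e on N4 at the transition state. C6 is the other atom to watch, with a charge of -0.28 e on C6 at the reactant end of the path and a charge of -0.50 e on C6 at the transition state. Counted by whole molecules, partner A has given up 0.37 e of charge at the transition state, and partner B has taken up 0.37 e of charge at the transition state.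

The orbital levels of the two free molecules belong here too. The pair facing each other across the first gap is the HOMO of partner A at -6.3 eV at B3LYP-D3(BJ)/def2-SVP and the LUMO of partner B at -0.8 eV at B3LYP-D3(BJ)/def2-SVP. The opposite pair is the HOMO of partner B at -7.0 eV at B3LYP-D3(BJ)/def2-SVP and the LUMO of partner A at 1.2 eV at B3LYP-D3(BJ)/def2-SVP. On the frontier orbitals, the gap from the HOMO of partner B to the LUMO of partner A at B3LYP-D3(BJ)/def2-SVP, 8.2 eV, is larger than the gap from the HOMO of partner A to the LUMO of partner B at B3LYP-D3(BJ)/def2-SVP, 5.6 eV.

Energy is the question a synthetic chemist asks of any step, and it comes last here. Unless something else is named, an energy here is an electronic energy at ωB97M-V/def2-TZVP on geometries from B3LYP-D3(BJ)/def2-SVP in the gas phase, and a barrier is counted from the complex of the two partners. Begin with the price of bending each molecule into place. The electronic distortion energy of partner A at B3LYP-D3(BJ)/def2-SVP in the gas phase, 18.4 kcal/mol, is smaller than that of partner B, 67.8 kcal/mol. Against those costs stands an electronic interaction energy of -27.9 kcal/mol between the two distorted partners at the transition state at B3LYP-D3(BJ)/def2-SVP in the gas phase.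

The two ends of the path come next. The reaction itself comes out with a -14.3 kcal/mol reaction energy in electronic energy between the minima at the two ends of the path at ωB97M-V/def2-TZVP//B3LYP-D3(BJ)/def2-SVP in the gas phase.

That leaves the climb. Keeping the structures of the saddle point and of the minima on both sides as B3LYP-D3(BJ)/def2-SVP gave them, the barrier in electronic energy above the complex of the two partners in the gas phase is 64.6 kcal/mol at B3LYP-D3(BJ)/def2-SVP, 68.8 kcal/mol at M06-2X/def2-TZVP and 69.8 kcal/mol at ωB97M-V/def2-TZVP. The blind forecast of 62.0 kcal/mol for the barrier in electronic energy above the complex of the two partners at ωB97M-V/def2-TZVP//B3LYP-D3(BJ)/def2-SVP in the gas phase was 7.8 kcal/mol too low.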